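`N#C[C:8]1=[C:10](C#N)[C@H:11]2[CH2:4][CH2:7][C@@H:6]1[CH:2]=[C:9]2C1CCC1`

The bonds to name in this step are C11-C4 and C6-C7, and you can read them off the labels here: `N#C[C:8]1=[C:10](C#N)[C@H:11]2[CH2:4][CH2:7][C@@H:6]1[CH:2]=[C:9]2C1CCC1>>N#C[c:8]1[c:10](C#N)[cH:11][c:9](C2CCC2)[cH:2][cH:6]1.[CH2:4]=[CH2:7]`. Both of them break, and no bond is drawn as forming. What do you see in the reactant? A six-membered ring runs through C8, C10, C11, C9, C2 and C6, with a cyano group on C8, another on C10 and a cyclobutane ring on C9. C4 and C7 form a two-carbon bridge across that ring, joining C11 to C6. In the product that bridge has left as a small molecule of its own, and C7-C4 rises to a double bond. The step drawn here, read from left to right, is a retro-Diels-Alder loss of an alkene from a bicyclooctadiene to an arene.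

Where does the geometry come from? The saddle point and the minima on both sides were optimised at B3LYP-D3(BJ)/def2-SVP in gas phase. Every other level you meet here is a single point on those geometries. That leaves you with three questions. How high is the barrier at each level? What reaction energy comes with each? And how far does each barrier stand from the one at the geometry's own level?

Before any number, fix the convention: unless something else is named, an energy here is an electronic energy at B3LYP-D3(BJ)/def2-SVP in the gas phase, and a barrier is counted from the reactant at its lowest located minimum. Start with the level that found the saddle point, where the calculation gives a barrier in electronic energy above the reactant at its lowest located minimum at B3LYP-D3(BJ)/def2-SVP in the gas phase that comes to 31.2 kcal/mol. Now take the single points, one at a time. The opening one brings a barrier in electronic energy above the reactant at its lowest located minimum at B3LYP/def2-SVP//B3LYP-D3(BJ)/def2-SVP in the gas phase that comes to 32.5 kcal/mol. Next on your list stands a barrier in electronic energy above the reactant at its lowest located minimum at B3LYP/6-31G(d)//B3LYP-D3(BJ)/def2-SVP in the gas phase that comes to 32.2 kcal/mol. Then comes a barrier in electronic energy above the reactant at its lowest located minimum at M06-2X/def2-TZVP//B3LYP-D3(BJ)/def2-SVP in the gas phase that comes to 33.9 kcal/mol. The final single point carries a barrier in electronic energy above the reactant at its lowest located minimum at ωB97X-D/def2-TZVP//B3LYP-D3(BJ)/def2-SVP in the gas phase that comes to 37.6 kcal/mol.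

Now turn to the two ends of the path, with the reactant on one side and the two separate products on the other. What does each level say there? The geometry's own level has a reaction energy of 4.4 kcal/mol in electronic energy between the separate, relaxed molecules of the two sides at B3LYP-D3(BJ)/def2-SVP in the gas phase. In the order you used for the barriers come a reaction energy of -3.5 kcal/mol in electronic energy between the separate, relaxed molecules of the two sides at B3LYP/def2-SVP//B3LYP-D3(BJ)/def2-SVP in the gas phase and a reaction energy of -3.5 kcal/mol in electronic energy between the separate, relaxed molecules of the two sides at B3LYP/6-31G(d)//B3LYP-D3(BJ)/def2-SVP in the gas phase. The remaining two single points carry a reaction energy of 3.8 kcal/mol in electronic energy between the separate, relaxed molecules of the two sides at M06-2X/def2-TZVP//B3LYP-D3(BJ)/def2-SVP in the gas phase and a reaction energy of 5.7 kcal/mol in electronic energy between the separate, relaxed molecules of the two sides at ωB97X-D/def2-TZVP//B3LYP-D3(BJ)/def2-SVP in the gas phase.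

Back to the saddle point for your third question: how far, and which way, does each barrier stand from the reference? Keep the levels in the order you have been using. To begin with, set against B3LYP-D3(BJ)/def2-SVP, B3LYP/def2-SVP//B3LYP-D3(BJ)/def2-SVP raises the barrier, counted from the reactant at its lowest located minimum, by 1.3 kcal/mol, both in electronic energy in the gas phase. Next, set against B3LYP-D3(BJ)/def2-SVP, B3LYP/6-31G(d)//B3LYP-D3(BJ)/def2-SVP moves the barrier, counted from the reactant at its lowest located minimum, by 1.0 kcal/mol, which counts as about the same, both in electronic energy in the gas phase. For the third single point, set against B3LYP-D3(BJ)/def2-SVP, M06-2X/def2-TZVP//B3LYP-D3(BJ)/def2-SVP raises the barrier, counted from the reactant at its lowest located minimum, by 2.7 kcal/mol, both in electronic energy in the gas phase. And for the final one, set against B3LYP-D3(BJ)/def2-SVP, ωB97X-D/def2-TZVP//B3LYP-D3(BJ)/def2-SVP raises the barrier, counted from the reactant at its lowest located minimum, by 6.4 kcal/mol, both in electronic energy in the gas phase.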